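Student: Here is a step I want to read from its structures, `CO[C:5](=[O:2])[N-:6][N+:3]#[C:8]C1CC1>>CO[c:5]1[o:2][c:8](C2CC2)[n:3][n:6]1`: which bonds change, and between which atoms?

Tutor: Begin with the groups as drawn. On the left, C8 carries a cyclopropyl group and is triple-bonded to N3, which bears the formal positive charge. Next to it, N6 bears the formal negative charge and is attached to C5, a carbonyl carbon with O2 as its doubly bonded oxygen and a methoxy group as its other substituent. As drawn, from left to right, this step is a ring closure of an N-acyl nitrile imine to a 1,3,4-oxadiazole. The ring closes through the carbonyl oxygen of the alkoxycarbonyl group on nitrogen, not through that group's alkoxy oxygen. Each side is a single molecule, and both hold the same atoms. The left-hand molecule is an open chain carrying two opposite formal charges. The right-hand molecule is a neutral five-membered ring of two carbons, two nitrogens and one oxygen. C8-O2 is the new bond on the product side, and it closes the ring. No bond breaks as drawn. With the ring written in alternating single and double bonds, C5-O2 drops to a single bond and N6-C5 rises to a double bond. C8-N3, a triple bond on the left, is a double bond on the right. The formal charges on N3 and N6 are gone on the product side.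

Each reaction energy is the difference between the reactant and the product, each at its lowest located minimum: what the product side has, less what the reactant side has; the class is one in which one molecule becomes another; geometries, harmonic frequencies and energies are all computed at B3LYP-D3(BJ)/def2-SVP in the gas phase; each species counts as an ideal gas at 1 atm, 298.15 K. In electronic energy the reaction energy is -21.6 kcal/mol, in free energy -17.6 kcal/mol: this step's correction comes to +4.0 kcal/mol. This correction is made of +0.7 kcal/mol in zero-point energy and thermal enthalpy and +3.3 kcal/mol in the entropy term. Across all classes, over 14,077 computed steps in which one molecule becomes another (none larger than 26 non-hydrogen atoms), 0.0 kcal/mol is the median correction, and from -1.7 kcal/mol to +2.8 kcal/mol lie four in five; without a class to go by, the estimate is the electronic reaction energy itself, give or take 2.8 kcal/mol. Among 134 counted steps of this class the median correction is +3.7 kcal/mol; +3.3 kcal/mol to +4.4 kcal/mol holds four in five; the step told here stands inside that range. The reaction energy in free energy of a further step of this class is estimated by its electronic reaction energy plus 3.7 kcal/mol, the margin being 0.7 kcal/mol, as far as that range reaches from the median; what the margin covers is the correction's spread, not the error of a reaction energy. Worked on this step, the rule by the count of molecules keeps -21.6 kcal/mol; computed: -17.6 kcal/mol; 4.0 kcal/mol apart, outside the count's margin of 2.8 kcal/mol. With the class known, -21.6 kcal/mol plus 3.7 kcal/mol comes to -17.9 kcal/mol, which leaves 0.3 kcal/mol to the computed -17.6 kcal/mol, inside the class's margin of 0.7 kcal/mol; on this step the class's rule is the closer of the two. On the same geometries the more reliable ωB97M-V/def2-TZVP gives this step an electronic reaction energy of -29.6 kcal/mol.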